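Start with what you can read off the drawing. In `C/[N:1]=[CH:6]/[C:4]([N+](=O)[O-])=[CH:8]\[O:7][C:9](C)=O` an acetyl group sits on O7, with C9 as its carbonyl carbon, and a methyl group sits on the imine nitrogen N1. Between N1 and O7 run C6, C4 and C8, and C4 carries a nitro group. What happens to this molecule? The reaction as drawn is `C/[N:1]=[CH:6]/[C:4]([N+](=O)[O-])=[CH:8]\[O:7][C:9](C)=O>>C[N:1](/[CH:6]=[C:4](/[N+](=O)[O-])[CH:8]=[O:7])[C:9](C)=O`. N1-C9 forms, O7-C9 breaks, the acetyl group moves from oxygen to nitrogen, and C8 ends up as an aldehyde carbon.

Now make one change. Put a trifluoromethoxy group on C4 in place of the nitro group, and you have `C/[N:1]=[CH:6]/[C:4](=[CH:8]\[O:7][C:9](C)=O)OC(F)(F)F`. Where does that group stand relative to the reacting atoms? C4 is bonded to C6 and to C8, two bonds from N1 on one side and two bonds from O7 on the other.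

What would you forecast from the structures alone? The forecaster pictured positive character gathering on N1 and negative character gathering on O7, C8 and C4. It reasoned that a nitro group on C4 would spread that negative charge onto its own oxygens and make O7 a better leaving group. The forecaster thought the nitro group would also pull density from N1 and weaken its attack. The forecaster expected the trifluoromethoxy group to do neither of these things to any great degree. The forecaster judged that the help to the leaving group would outweigh the loss at nitrogen. It expected the nitro member to have the lower barrier and guessed a figure for the gap.

What follows is electronic energy at ωB97M-V/def2-TZVP on geometries from B3LYP-D3(BJ)/def2-SVP in the gas phase wherever nothing else is named, with each barrier counted from the reactant at its lowest located minimum. On the order of the two barriers, the blind forecast that the nitro member would have the lower barrier holds: the barrier in electronic energy above the reactant at its lowest located minimum at ωB97M-V/def2-TZVP//B3LYP-D3(BJ)/def2-SVP in the gas phase for the nitro member, 7.9 kcal/mol, is lower than that for the trifluoromethoxy member, 14.7 kcal/mol. The blind forecast of 3.0 kcal/mol for the gap by which the nitro member would lie below the other, both barriers taken in electronic energy above the reactant at its lowest located minimum at ωB97M-V/def2-TZVP//B3LYP-D3(BJ)/def2-SVP in the gas phase, came out 3.8 kcal/mol too small. How do you state the gap from one member to the other? The barrier in electronic energy above the reactant at its lowest located minimum at ωB97M-V/def2-TZVP//B3LYP-D3(BJ)/def2-SVP in the gas phase of the trifluoromethoxy member lies 6.8 kcal/mol above that of the nitro member.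

Now look inside each transition state. The bond orders are of Wiberg's kind, in the IAO basis and the charges are IAO charges, at B3LYP-D3(BJ)/def2-SVP. How far have N1-C9 and O7-C9 come, and what charge sits on N1, O7 and C9? The two members are about the same in the share of its change in bond order that N1-C9 has made, the share of its change in bond order that O7-C9 has made, the charge on N1, the charge on O7 and the charge on C9, all at the transition state. And the place of the saddle point on the path? The transition state is early in both members.

Where does the step end? The reaction energy in electronic energy between the separate, relaxed molecules of the two sides at ωB97M-V/def2-TZVP//B3LYP-D3(BJ)/def2-SVP in the gas phase for the nitro member, -11.0 kcal/mol, is lower than that for the trifluoromethoxy member, -6.7 kcal/mol. Finally, look at the barriers once again: the barrier in electronic energy above the reactant at its lowest located minimum at B3LYP-D3(BJ)/def2-SVP in the gas phase for the nitro member, 5.0 kcal/mol, is lower than that for the trifluoromethoxy member, 11.8 kcal/mol.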